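What could the forecaster see? Only the drawing, the bonds that change, and the question. No energy, no length, no bond order. I start from the same place.

The reactant is `[H]/N=[C:1]1\[CH:2]=[C:4](C)[CH2:7]1`. A four-membered ring made of C1, C2, C4 and C7. C1 carries an exocyclic imine. C4 carries a methyl group. C7 is a methylene carbon. The product is `C[C:4]([CH:2]=[C:1]=N)=[CH2:7]`, an open chain.

I go through the bonds. C7-C1 breaks, and that opens the ring. C7-C4 rises to a double bond. C4-C2 drops to a single bond. C1-C2 rises to a double bond, and it ends up cumulated with the carbon-nitrogen double bond that was already there. I commit to that bookkeeping and move on.

Now the forecaster's line of thought. The forecaster reasoned that this is a four-electron ring opening. It reasoned that C7 and C1 should turn in the same sense as the bond between them stretches. The forecaster thought that opening the small ring would push the reaction forward. It reasoned that the cumulated product should pay back part of that push, so the opening would release less energy than a plain cyclobutene opening. The forecaster argued that the imine group would help, on the mistaken premise that its pi system should already overlap with the breaking bond; in the reactant that bond lies in the ring plane, orthogonal to the pi system. Weighing these, it expected a barrier somewhat above that of a simple cyclobutene opening. For the geometry, the forecaster pictured the usual transition state of such openings, with a stretched breaking bond and termini that should be partly rotated. It expected a saddle point that would be central.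

Now I turn to the calculation, geometry before energy. How does the path run? As for its shape, the path has a single stage. The reacting atoms form a ring of four atoms at the saddle point, and the vibration along the path appears as a single imaginary frequency of 672i cm-1.

The breaking bond comes next. The optimised structures have C7-C1 at 1.54 Å at the reactant end of the path and then C7-C1 at 2.12 Å at the transition state. On that stretched distance, the forecast of 2.15 Å for C7-C1 came out 0.03 Å too long, which counts as a hit.

I want bond orders now, and I need a convention for them: bond orders are Wiberg bond orders in the IAO basis and charges are IAO charges, at B3LYP-D3(BJ)/def2-SVP. The saddle point shows a bond order of 0.47 for C7-C1 at the transition state. Around the rest of the ring I find a bond order of 1.36 for C7-C4, a bond order of 1.41 for C4-C2 and a bond order of 1.38 for C1-C2. In terms of progress, C7-C1 stands at 55% of its change in bond order. The blind forecast that the transition state would be central holds: this is a central transition state.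

A quick look at the two ends of the breaking bond. The methylene end carries -0.27 e on C7 at the reactant end of the path and -0.34 e on C7 at the transition state. The imine carbon carries 0.19 e on C1 at the reactant end of the path and 0.22 e on C1 at the transition state.

Energies remain. The convention stands in front: the level is M06-2X/def2-TZVP//B3LYP-D3(BJ)/def2-SVP in the gas phase and the energies are given in electronic energy, unless something else is named; a barrier is counted from the minimum at the reactant end of the path. Between the two ends I get a reaction energy of 1.3 kcal/mol in electronic energy between the minima at the two ends of the path at M06-2X/def2-TZVP//B3LYP-D3(BJ)/def2-SVP in the gas phase. How high is the climb? The geometry's own functional yields a barrier in electronic energy above the minimum at the reactant end of the path at B3LYP-D3(BJ)/def2-SVP in the gas phase that comes to 35.3 kcal/mol. A second single-point functional returns a barrier in electronic energy above the minimum at the reactant end of the path at ωB97M-V/def2-TZVP//B3LYP-D3(BJ)/def2-SVP in the gas phase that comes to 38.1 kcal/mol. The reference value is a barrier in electronic energy above the minimum at the reactant end of the path at M06-2X/def2-TZVP//B3LYP-D3(BJ)/def2-SVP in the gas phase that comes to 37.2 kcal/mol. Regarding this height, the blind forecast of 36.0 kcal/mol for the barrier in electronic energy above the minimum at the reactant end of the path at M06-2X/def2-TZVP//B3LYP-D3(BJ)/def2-SVP in the gas phase came out 1.2 kcal/mol too low, which counts as a hit.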